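At the reactant end of the path, before any bond has started to change, there are two separate molecules. One is the ketene `O=[C:8]=[CH2:2]`: a chain of oxygen, C8 and C2 joined by two double bonds, with C8 bearing no hydrogen and C2 a methylene end. The other is the alkyne `C[Si](C)(C)[C:5]#[CH:6]`: C5 and C6 are joined by a triple bond, C6 bears one hydrogen, and C5 bears a silicon atom with three methyl groups. At the other end of the path stands `C[Si](C)(C)[C:5]1=[CH:6][C:8](=O)[CH2:2]1`.

As drawn, from left to right, this step is a [2+2] cycloaddition of a ketene with an alkyne to a cyclobutenone.

Which new bonds does the drawn product demand? Two bonds form, and the labels say where. C2-C5 forms between the methylene end of the ketene and the alkyne carbon that bears silicon. C8-C6 forms between the central carbon of the ketene and the alkyne carbon that bears hydrogen.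

What gives way to make room for them? No bond breaks outright, and two bonds lose order instead. C2-C8 drops to a single bond. C6-C5 drops to a double bond. The carbon-oxygen bond on C8 is drawn double on both sides of the reaction, and the oxygen stays on C8 as a carbonyl group.

What do the new connections close? Going round from C2, the chain runs to C5, on to C6, on to C8 and back to C2, so a four-membered ring closes. It holds one double bond, between C5 and C6, and a carbonyl group at C8. C5 and C8 share no bond, and neither do C2 and C6.

What does each reacting atom carry beyond its new bonds? C2 keeps its two hydrogens, so the ring holds a methylene group between the carbonyl carbon and C5. C8 carries the oxygen and nothing else outside the ring. C6 keeps its one hydrogen and stands next to the carbonyl carbon. C5 keeps the silicon, with the three methyl groups one atom further out, and stands next to the methylene group. The ketene brings no substituent other than its hydrogens, so the silicon group is the one substituent of the alkyne and of the whole step.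

Energies are electronic, at B3LYP-D3(BJ)/def2-SVP in the gas phase, counted from the complex of the two partners; how far a bond has come means the share made of its change in Wiberg bond order between the path's two ends. The barrier comes to 25.5 kcal/mol, the reaction energy to -29.4 kcal/mol. At the saddle point C2-C5 measures 2.58 Å (bond order 0.28) and C8-C6 measures 1.66 Å (bond order 0.67). There the two forming bonds have come 46% of their way on the mean; in its class, 39 steps computed alike, the median is 42% and eight of ten lie between 29% and 46%: this step lies at the upper edge of that span, within a point of its end. Of these steps the half with a reaction energy of -40.0 kcal/mol or under has its saddle points at a median of 36%, the other half at 45%: in this class the bonds have come less far at the saddle points of the more downhill steps; this step is of the less downhill half. Its class beside two others computed alike, in the order of their median reaction energies; each gives that median and the median of how far the bonds have come at the saddle points: this step's class, 39 steps: -40.0 kcal/mol, 42%; a Chapman rearrangement, 126 steps: -18.7 kcal/mol, 46%; a 1,3-borotropic shift of an allylboron compound, 135 steps: +4.5 kcal/mol, 54%. Of every 100 steps of this step's class 0 have the bond in C2-C5's place further along at the saddle point, 97 the one in C8-C6's place, and in 3 the two are level or no call can be made; in this step C8-C6 is the further along. Within 13 points of the median of this step's class: there lie eight of ten or more of its steps, and so much a next step of the class has to allow for; less far the more downhill that next step is.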